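The reaction `C/[C:7](=[CH:3]/[C:9](c1c(F)c(F)c(F)c(F)c1F)=[O:6])[O:1][CH:2]=O>>C[C:7](/[CH:3]=[C:9](/c1c(F)c(F)c(F)c(F)c1F)[O:6][CH:2]=O)=[O:1]` requires that O6-C2 forms and O1-C2 breaks, which carries the formyl carbon C2 from O1 over to O6. The reactant is an enol ester of a diketone with two different ends. Its enol carbon, C7, bears a methyl group and O1, and it stands in a double bond to C3, a carbon that carries one hydrogen. C3 is joined by a single bond to C9, the ketone carbon. C9 bears a pentafluorophenyl group and is double-bonded to O6. Five fluorine atoms fill the ring positions of that aryl group, two of them on the carbons next to the one attached to C9. C2 itself carries one hydrogen and a doubly bonded oxygen, and O1 is its only link to the rest of the molecule. O1 and O6 stand at the two ends of the chain through C7, C3 and C9. Along that chain, C7-O1 rises to a double bond, C3-C7 drops to a single bond, C9-C3 rises to a double bond and O6-C9 drops to a single bond. The product is new in two respects: C7 is now the carbonyl carbon of an acetyl group, and C9 is the enol carbon, bearing O6 with the formyl group on it.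

A card (a summary in numbers, counted over reactions of one class) of this reaction's class rests on 36 reactions that we have computed ourselves; each is, as drawn, a 1,5-shift of an acyl group between the two oxygens of an enol ester of a 1,3-dicarbonyl compound; without exception they start from an enol ester formed at the acetyl group of a 1,3-diketone or the formyl group of a 3-oxoaldehyde with an aryl or hetaryl group on the ketone carbon, on the shifting acyl carbon or on the middle carbon; their size: 17 to 21 non-hydrogen atoms in all. A barrier counts from the minimum at the reactant end of the path; all energies are electronic, at ωB97M-V/def2-TZVP//B3LYP-D3(BJ)/def2-SVP in the gas phase. Half of the card's barriers lie under 15.4 kcal/mol, half over it; the middle eight tenths reach from 12.2 kcal/mol to 17.8 kcal/mol. With each member left out in turn, the median of the others misses its barrier by 1.8 kcal/mol on the mean and comes within two kcal/mol for 58% of them. Left out in its turn, this reaction is given 15.5 kcal/mol. This reaction's barrier from the calculation itself is 13.2 kcal/mol. Against the card's middle eight tenths this barrier lies inside the span. By 2.3 kcal/mol the estimate is too high: a miss larger than the card's mean error, 1.8 kcal/mol. At the saddle point, O6-C2: between 1.68 Å and 1.78 Å in eight of ten of the card's reactions, 1.75 Å by the card's estimate, 1.69 Å in the calculation; O1-C2: between 1.68 Å and 1.78 Å in eight of ten of the card's reactions, 1.76 Å by the card's estimate, 1.70 Å in the calculation.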